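A: First glance at the structures: `C[C@@H:5]1[O:7][C:2](=O)[CH2:9][CH:3]=[C:4]1c1cccc(C(F)(F)F)c1>>C/[CH:5]=[C:4](\c1cccc(C(F)(F)F)c1)[CH:3]=[CH2:9].O=[C:2]=[O:7]`. The forecaster thought of a single event that would take carbon dioxide out of the ring and leave a conjugated diene behind. The step drawn here, read from left to right, is a retro-hetero-Diels-Alder loss of carbon dioxide from a 3,6-dihydro-2-pyranone to a diene.

B: Which atoms are involved, going by the drawing alone?

A: The ring has six atoms: O7, C2, C9, C3, C4 and C5. C2 is the ester carbon, C9 is a methylene, C5 bears a methyl group, and C4 bears the aryl ring with its trifluoromethyl group. Two bonds break, C9-C2 and C5-O7. C9-C3 and C4-C5 each rise to a double bond, C3-C4 drops to a single bond, and O7-C2 rises to a double bond in carbon dioxide.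

B: What did the forecaster make of the height of the climb?

A: The forecaster reasoned that six electrons would move around a six-membered array. It concluded that the step would be thermally allowed. It also argued that two strong single bonds would still have to break at a cost. The forming pi system should repay only part of that cost at the saddle point, and the forecaster judged that the barrier would stay high for that reason.

B: And the two breaking bonds, taken one at a time?

A: The forecaster expected C5-O7 to stretch further at the saddle point. It reasoned that a polar bond on a secondary, methyl-bearing carbon would give way readily. C9-C2, between the methylene and the carbonyl carbon, was expected to lag.

B: What overall look did it settle on for the saddle point?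

A: The forecaster judged that the transition state would be central. It should sit close neither to the ring nor to the separated fragments.

B: Now the optimised structures. What happens at C9-C2?

A: The intact ring has a C9-C2 distance of 1.52 Å at the reactant end of the path. The saddle point has a C9-C2 distance of 1.77 Å at the transition state. The forecast of 2.25 Å for C9-C2 is 0.48 Å longer than the calculated value.

B: And C5-O7?

A: Here the ring starts with a C5-O7 distance of 1.44 Å at the reactant end of the path. The optimised saddle point shows a C5-O7 distance of 2.20 Å at the transition state. The forecast of 2.05 Å for C5-O7 is 0.15 Å shorter than the calculated value and counts as a hit.

B: What motion carries the molecule across that point?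

A: The structure has a single imaginary frequency of 479i cm-1. Of the stretching of the two breaking bonds in the imaginary mode, C9-C2 makes up 66%, and of the stretching of the two breaking bonds in the imaginary mode, C5-O7 makes up 34%. For what comes next, bond orders are Wiberg bond orders in the IAO basis and charges are IAO charges, at B3LYP-D3(BJ)/def2-SVP.

B: How far have the breaking bonds come, then?

A: The saddle point carries a C9-C2 bond order of 0.61 at the transition state and a C5-O7 bond order of 0.26. C9-C2 has made 36% of its change in bond order, and C5-O7 has made 72% of its change in bond order. The two breaking bonds have made 54% of their change in bond order on average. The blind forecast that the transition state would be central holds: this is a central transition state.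

B: Does anything sit between the two ends of the path?

A: The path runs in one stage. Along the path C9-C2 lags behind C5-O7.

B: What of the bonds inside the ring and in the departing fragment?

A: In the same structure the calculation has a C9-C3 bond order of 1.30 at the transition state, a C4-C5 bond order of 1.39 and an O7-C2 bond order of 1.51. Beside them stands a C3-C4 bond order of 1.40.

B: And the two atoms that leave as carbon dioxide, how are their charges placed?

A: The oxygen appears as O7 with a charge of -0.33 e at the reactant end of the path and O7 with a charge of -0.45 e at the transition state. Its carbon partner appears as C2 with a charge of 0.52 e at the reactant end of the path and C2 with a charge of 0.54 e at the transition state.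

B: That leaves the energies. What do they refer to?

A: Unless something else is named, an energy here is an electronic energy at ωB97M-V/def2-TZVP on geometries from B3LYP-D3(BJ)/def2-SVP in the gas phase, and a barrier is counted from the reactant at its lowest located minimum.

B: How do the two sides of the step compare?

A: Between them the calculation places a 3.1 kcal/mol reaction energy in electronic energy between the separate, relaxed molecules of the two sides at ωB97M-V/def2-TZVP//B3LYP-D3(BJ)/def2-SVP in the gas phase.

B: And how high is the climb?

A: The computed path has a barrier of 42.3 kcal/mol in electronic energy above the reactant at its lowest located minimum at ωB97M-V/def2-TZVP//B3LYP-D3(BJ)/def2-SVP in the gas phase. The blind forecast of 38.0 kcal/mol for the barrier in electronic energy above the reactant at its lowest located minimum at ωB97M-V/def2-TZVP//B3LYP-D3(BJ)/def2-SVP in the gas phase lies 4.3 kcal/mol under the calculated value.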